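How high is the barrier of this step, and how far does that number differ from level to level on the same structures?

The step as drawn is `CC(=O)O[C:3](=[CH2:9])[CH2:6][O:5][C:2](C(F)(F)F)=[NH:1]>>CC(=O)O[C:3]([CH2:9][NH:1][C:2](C(F)(F)F)=[O:5])=[CH2:6]`. In the reactant, C3 carries an acetoxy group and stands between two carbons: the methylene end C9, joined to it by a double bond, and the methylene C6, joined to it by a single bond. C6 carries O5, and O5 leads on to C2. C2 bears the trifluoromethyl group and is joined by a double bond to N1, which carries one hydrogen. The atoms N1, C2, O5, C6, C3 and C9 thus make an open chain, with the acetoxy group on its central carbon side and the trifluoromethyl group next to the nitrogen end.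

Between the two drawings, N1-C9 forms and O5-C6 breaks. C2-O5 rises to a double bond, N1-C2 drops to a single bond, C6-C3 rises to a double bond and C3-C9 drops to a single bond. As drawn, from left to right, this step is a [3,3]-sigmatropic rearrangement of an allylic imidate to an amide (the Overman type). At the saddle point the calculation finds the reacting atoms in a ring of six atoms, a chair.

The saddle point and the minima on both sides were optimised at B3LYP-D3(BJ)/def2-SVP in the gas phase, and each further level is a single point on those structures. What barrier does each level give, and what reaction energy? Here the level is B3LYP-D3(BJ)/def2-SVP in the gas phase, energies are told in electronic energy and a barrier is measured from the reactant at its lowest located minimum, save where something else is named.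

The step carries a barrier of 35.6 kcal/mol above the reactant at its lowest located minimum, in electronic energy at B3LYP-D3(BJ)/def2-SVP in the gas phase. A single point on these structures yields a barrier of 35.3 kcal/mol above the reactant at its lowest located minimum, in electronic energy at B3LYP/6-31G(d)//B3LYP-D3(BJ)/def2-SVP in the gas phase. The next one brings a barrier of 32.9 kcal/mol above the reactant at its lowest located minimum, in electronic energy at B3LYP-D3(BJ)/def2-TZVP//B3LYP-D3(BJ)/def2-SVP in the gas phase. Another returns a barrier of 38.9 kcal/mol above the reactant at its lowest located minimum, in electronic energy at PBE0-D3(BJ)/def2-SVP//B3LYP-D3(BJ)/def2-SVP in the gas phase. The last of them comes to a barrier of 42.3 kcal/mol above the reactant at its lowest located minimum, in electronic energy at M06-2X/6-31G(d)//B3LYP-D3(BJ)/def2-SVP in the gas phase.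

Now the reaction energies, in the same order. The step ends with a reaction energy that comes to -21.5 kcal/mol between the reactant and the product, each at its lowest located minimum, in electronic energy at B3LYP-D3(BJ)/def2-SVP in the gas phase. The first single point yields a reaction energy that comes to -20.5 kcal/mol between the reactant and the product, each at its lowest located minimum, in electronic energy at B3LYP/6-31G(d)//B3LYP-D3(BJ)/def2-SVP in the gas phase. The next brings a reaction energy that comes to -20.6 kcal/mol between the reactant and the product, each at its lowest located minimum, in electronic energy at B3LYP-D3(BJ)/def2-TZVP//B3LYP-D3(BJ)/def2-SVP in the gas phase. Another returns a reaction energy that comes to -22.7 kcal/mol between the reactant and the product, each at its lowest located minimum, in electronic energy at PBE0-D3(BJ)/def2-SVP//B3LYP-D3(BJ)/def2-SVP in the gas phase. The last comes to a reaction energy that comes to -18.7 kcal/mol between the reactant and the product, each at its lowest located minimum, in electronic energy at M06-2X/6-31G(d)//B3LYP-D3(BJ)/def2-SVP in the gas phase.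

How far does each barrier stand from the one at the level of the optimisation? Taking the single points in the same order, in electronic energy in the gas phase, the change from B3LYP-D3(BJ)/def2-SVP to B3LYP/6-31G(d)//B3LYP-D3(BJ)/def2-SVP moves the barrier, counted from the reactant at its lowest located minimum, by 0.3 kcal/mol: the two values count as about the same. Next, in electronic energy in the gas phase, the change from B3LYP-D3(BJ)/def2-SVP to B3LYP-D3(BJ)/def2-TZVP//B3LYP-D3(BJ)/def2-SVP lowers the barrier, counted from the reactant at its lowest located minimum, by 2.7 kcal/mol. Then, in electronic energy in the gas phase, the change from B3LYP-D3(BJ)/def2-SVP to PBE0-D3(BJ)/def2-SVP//B3LYP-D3(BJ)/def2-SVP raises the barrier, counted from the reactant at its lowest located minimum, by 3.3 kcal/mol. Last, in electronic energy in the gas phase, the change from B3LYP-D3(BJ)/def2-SVP to M06-2X/6-31G(d)//B3LYP-D3(BJ)/def2-SVP raises the barrier, counted from the reactant at its lowest located minimum, by 6.7 kcal/mol.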